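Two bonds have to be made in `CO[C:6]1=[CH:5][CH:7]=[CH:4]CC1.COC(=O)[C:1]#[C:9]C>>COC(=O)[C:1]1=[C:9](C)[C@:6]2(OC)CC[C@H:4]1[CH:7]=[CH:5]2`: C6-C9 and C4-C1. Nothing comes apart entirely, yet the drawn bonds around these two sites change their order. C6-C5 drops to a single bond, C7-C4 drops to a single bond, and C5-C7 rises to a double bond. On the other molecule, C9-C1 drops to a double bond. Let us place the groups on the board. C6 carries the methoxy group and bonds to C9, which carries the methyl group. C4 bonds to C1, which carries the ester group. C4 and C6 are already linked through two methylene carbons as well as through C5 and C7, so the new bonds tie a bridge across the ring of the starting diene.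

The step drawn here, read from left to right, is a Diels-Alder reaction with an alkyne as the dienophile. Turning an acyl group about its bond to the alkyne carbon can give more than one saddle point, and only one of them is given here, so its barrier is not shown to be the lowest; in a check of twelve reactions of ester and ketone alkynes (b3lyp-d3bj with def2-svp, three starts each, one group turned) two or three were found, the next about as high as the lowest on ten.

At the saddle point the reacting atoms form a ring of six atoms. We find that saddle point, and the minima on both sides, by optimising at B3LYP-D3(BJ)/def2-SVP. Two other levels stand beside it, M06-2X/6-31G(d) and M06-2X/def2-TZVP: one functional, taken with one basis set and then with another. Each of these is a single point on the same geometries. So we have two questions for the board. How high is the barrier to this step at each level? And how far does the number differ from level to level?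

We fix our convention at this point: unless the sentence names something else, read every energy as electronic energy at B3LYP-D3(BJ)/def2-SVP in the gas phase and every barrier as measured from the separated molecules. Let us take the shifts in the order of the names, and begin with the first basis set: with B3LYP-D3(BJ)/def2-SVP as the reference, M06-2X/6-31G(d)//B3LYP-D3(BJ)/def2-SVP gives a barrier, counted from the separated molecules, that is 2.8 kcal/mol higher, in electronic energy in the gas phase. Now we keep the functional and turn to the second basis set: with B3LYP-D3(BJ)/def2-SVP as the reference, M06-2X/def2-TZVP//B3LYP-D3(BJ)/def2-SVP gives a barrier, counted from the separated molecules, that is 6.5 kcal/mol higher, in electronic energy in the gas phase.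

With the shifts on the board, we can write the barriers themselves in the same order: one set of structures, the saddle point and the minima on both sides as optimised at B3LYP-D3(BJ)/def2-SVP, gives a barrier in electronic energy above the separated molecules in the gas phase of 15.0 kcal/mol at B3LYP-D3(BJ)/def2-SVP, 17.8 kcal/mol at M06-2X/6-31G(d) and 21.5 kcal/mol at M06-2X/def2-TZVP.

Now we look at the other end of the step, the bridged product `COC(=O)C1=C(C)[C@@]2(OC)C=C[C@@H]1CC2`. At the level of the geometry, the calculation has a -48.1 kcal/mol reaction energy in electronic energy between the separate, relaxed molecules of the two sides at B3LYP-D3(BJ)/def2-SVP in the gas phase. Next to it we write a -51.0 kcal/mol reaction energy in electronic energy between the separate, relaxed molecules of the two sides at M06-2X/6-31G(d)//B3LYP-D3(BJ)/def2-SVP in the gas phase. The last entry on the board is a -43.5 kcal/mol reaction energy in electronic energy between the separate, relaxed molecules of the two sides at M06-2X/def2-TZVP//B3LYP-D3(BJ)/def2-SVP in the gas phase.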